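`CCOC(=O)[C@@H:2]([CH:9]=[CH2:7])[N+:5](C)(C)[O-:6]`

Two bonds to track, C7-O6 and C2-N5, in `CCOC(=O)[C@@H:2]([CH:9]=[CH2:7])[N+:5](C)(C)[O-:6]>>CCOC(=O)/[CH:2]=[CH:9]/[CH2:7][O:6][N:5](C)C`. As drawn, from left to right, this step is a [2,3]-Meisenheimer rearrangement of an allylic amine oxide.

The left-hand molecule carries separated formal charges on two bonded atoms: N5 has the plus, O6 the minus. N5 also bears two methyl groups and C2. C2 is a stereocentre; around it stand N5, one hydrogen, the ethyl ester group through its carbonyl carbon, and C9. C9 is the inner carbon of a vinyl group, and C7 is its methylene end, double-bonded to C9 on this side. The right-hand molecule has no formal charges and no stereocentre. It is an open chain: the ethyl ester group on C2, C2 doubly bonded to C9, C9 joined to the methylene C7, C7 joined to O6, O6 joined to N5, and N5 ending in the two methyl groups. The new C7-O6 bond ties the oxygen to the methylene end, and C2-N5 is lost. C7-C9 drops to a single bond, and C9-C2 rises to a double bond. That double bond is drawn trans, with the ester group on C2 and C7 on C9 on opposite sides.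

The geometries come from B3LYP-D3(BJ)/def2-SVP and stay the same at both levels; electronic energies in the gas phase are used throughout; each reaction energy is taken between the reactant and the product, each at its lowest located minimum. For this step the calculation gives a reaction energy of -20.6 kcal/mol at B3LYP-D3(BJ)/def2-SVP and of -17.6 kcal/mol at B3LYP-D3(BJ)/def2-TZVP: a shift of +3.0 kcal/mol. In this class, with 91 steps counted, the shift has its median at +3.5 kcal/mol; +2.6 kcal/mol to +4.5 kcal/mol holds eight of ten; among those counted, this step lies inside that span. For a further step of this class, add 3.5 kcal/mol to its reaction energy at B3LYP-D3(BJ)/def2-SVP to estimate the one at B3LYP-D3(BJ)/def2-TZVP, with a margin of 1.0 kcal/mol, that span's farthest reach from its median; it is the shift's spread that the margin measures: how near either level comes to the true value is another matter. Applied to this step, the rule turns -20.6 kcal/mol into -17.1 kcal/mol (plus 3.5 kcal/mol), against -17.6 kcal/mol at B3LYP-D3(BJ)/def2-TZVP, 0.5 kcal/mol away, inside the margin; without the median shift the two values lie 3.0 kcal/mol apart.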